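The cyanomethyl member: `N#CC[C@H:9]1[CH2:6][O:1][C:3]1=O>>N#CC[CH:9]=[CH2:6].O=[C:3]=[O:1]`. The oxazol-2-yl member: `O=[C:3]1[O:1][CH2:6][C@@H:9]1c1ncco1>>O=[C:3]=[O:1].c1coc([CH:9]=[CH2:6])n1`.

Taken from left to right as drawn, the one reaction is a loss of carbon dioxide from a beta-lactone ([2+2] cycloreversion to an alkene) and so is the other.

The single change between the two structures is the group on C9: a cyanomethyl group in the cyanomethyl member, an oxazol-2-yl group in the oxazol-2-yl member. On the left-hand side of each reaction stands one molecule with a four-membered ring. Its ring atoms are C3, O1, C6 and C9, and C3 also carries a carbonyl oxygen. On the right-hand side stand two molecules: an alkene built on C9 and C6, and carbon dioxide, which holds C3 and O1. Two ring bonds are gone: C9-C3 breaks and C6-O1 breaks. C9-C6 rises to a double bond, and O1-C3 rises to a double bond. The changed group stands directly on C9, an atom whose bonds change: on a ring carbon on the left-hand side, on an alkene carbon on the right-hand side. In the cyanomethyl member, C9 carries a methylene carbon, and the cyano group is attached to that carbon. In the oxazol-2-yl member, C9 carries the oxazole ring carbon between the oxygen and the nitrogen.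

The four reaction energies are electronic energies, computed at B3LYP-D3(BJ)/def2-SVP; reaction energies are ranked with their signs, the more negative being the lower, and not ranked at 1.0 kcal/mol or less apart; both reaction energies are defined alike: the difference between the separate, relaxed molecules of the two sides, with the left-hand side subtracted; the same structures, those optimised in the gas phase, are used in both media.

For the reaction energy in the gas phase the calculation returns -11.9 kcal/mol for the cyanomethyl member and -15.5 kcal/mol for the oxazol-2-yl member; the difference comes to 3.6 kcal/mol, and the lower value belongs to the oxazol-2-yl member.

The cyanomethyl member's reaction energy in a conductor-like polarizable continuum model of toluene amounts to -10.0 kcal/mol, the oxazol-2-yl member's to -14.3 kcal/mol; the oxazol-2-yl member's reaction energy is the lower of the two, by 4.3 kcal/mol.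

Run the oxazol-2-yl member's reaction forwards and the cyanomethyl member's backwards, on paper: the energy of that exchange is the oxazol-2-yl member's reaction energy less the cyanomethyl member's.

On going from the gas phase to the conductor-like model of toluene the reaction energy of the cyanomethyl member shifts by +1.9 kcal/mol, the one of the oxazol-2-yl member by +1.2 kcal/mol; the difference was -3.6 kcal/mol and becomes -4.3 kcal/mol: a change of 0.7 kcal/mol.

For this class the count runs over 196 pairs, which draw on 106 reactions: this change of medium shifts a reaction energy by 1.4 kcal/mol and the difference within a pair by 0.3 kcal/mol, median sizes; in eight pairs out of ten the difference changes by at most 0.5 kcal/mol; a lower member is named in the gas phase in 140 pairs; in the conductor-like model of toluene that member stays lower in 133, gives way in none, and the call is too close in 7; that count includes this pair.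

On a further pair from this class, carry the difference in the gas phase over unchanged; eight times out of ten the difference in the conductor-like model of toluene lies within 0.5 kcal/mol of that; the ranking is kept in 133 of 140 ranked pairs; one reaction energy alone shifts by 1.4 kcal/mol in the median, at least double the 0.3 kcal/mol of a difference; agreement between the two settings is counted; the accuracy of the continuum model is a separate matter.

This pair: a change of 0.7 kcal/mol in the difference, outside the 0.5 kcal/mol that covers eight pairs in ten; in the gas phase as in the conductor-like model of toluene, the lower reaction energy belongs to the oxazol-2-yl member.

How often such an estimate holds was counted on some computed cases of the class; for further cases it may hold less often.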